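`COC(OC)[C:9]1=[CH:4][CH:5]=[CH:1][C@@H:6]1[B:3](C)C>>COC(OC)[C:9]1=[CH:6][C@@H:1]([B:3](C)C)[CH:5]=[CH:4]1`

`C[B:3](C)[C@H:6]1[CH:1]=[CH:5][CH:4]=[C:9]1C1CC1>>C[B:3](C)[C@@H:1]1[CH:6]=[C:9](C2CC2)[CH:4]=[CH:5]1`

Each of the two reactions drawn here, read from left to right, is a [1,5]-sigmatropic shift of a boryl group around a cyclopentadiene ring.

One change separates the two structures: the group on C9 is dimethoxymethyl in the dimethoxymethyl member and cyclopropyl in the cyclopropyl member. The rest of the drawing is shared, labels included. Each reactant has a five-membered carbon ring with two double bonds and one saturated ring carbon, which carries a hydrogen and a dimethylboryl group. That saturated carbon is C6, the boron on it is B3, and the ring double bonds are C1-C5 and C4-C9.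

In both members, B3-C1 forms and B3-C6 breaks, so the boron ends up on C1, the ring neighbour of C6. Around the ring, C1-C5 drops to a single bond, C4-C9 drops to a single bond, C6-C9 rises to a double bond, and C5-C4 rises to a double bond.

C9 is bonded to C6, so the changed group sits next to an atom that loses a bond. C9 has no bond to boron in either drawing, and the group stays on C9 throughout.

Each product is an isomer of its reactant: a cyclopentadiene again, with C1 as the saturated ring carbon bearing a hydrogen and the dimethylboryl group.

The two barriers have the same kind of zero: the reactant at its lowest located minimum; no lower barrier is named where the two lie within 1.0 kcal/mol; each structure is the one optimised at B3LYP-D3(BJ)/def2-SVP, whatever the level of its energy; the barriers are given in electronic energy, in the gas phase.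

At B3LYP/def2-SVP the barrier is 4.7 kcal/mol for the dimethoxymethyl member and 3.1 kcal/mol for the cyclopropyl member; between the two lies a gap of 1.6 kcal/mol, the cyclopropyl member being the lower.

The dimethoxymethyl member comes to a barrier of 6.3 kcal/mol at B3LYP-D3(BJ)/def2-SVP, the cyclopropyl member to one of 3.6 kcal/mol, a gap of 2.7 kcal/mol with the cyclopropyl member as the lower.

The change from B3LYP/def2-SVP to B3LYP-D3(BJ)/def2-SVP moves the dimethoxymethyl member's barrier by +1.6 kcal/mol and the cyclopropyl member's by +0.5 kcal/mol; with its sign, as the cyclopropyl member's barrier less the dimethoxymethyl member's, the gap reads -1.6 kcal/mol and then -2.7 kcal/mol: a move of 1.1 kcal/mol.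

Among 71 counted pairs that 53 reactions of the class form, 0.5 kcal/mol is the median size of a barrier's move and 0.3 kcal/mol that of a gap's; eight of ten gaps move by 0.7 kcal/mol or less; of the 38 pairs whose gap is called at B3LYP/def2-SVP, the order at B3LYP-D3(BJ)/def2-SVP is the same in 35, the reverse in none and too close to call in 3; this pair is one of those counted.

With a further pair of the class in view, the gap at B3LYP-D3(BJ)/def2-SVP is estimated as the gap at B3LYP/def2-SVP, plus or minus 0.7 kcal/mol in eight cases of ten; the barriers themselves move somewhat further: 0.5 kcal/mol in the median against 0.3 kcal/mol, less than twice as far; these numbers are on the change of level alone, not on how true either level is.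

This pair's own move of the gap, 1.1 kcal/mol, lies beyond the 0.7 kcal/mol that covers eight cases of ten; the order of the two holds, with the cyclopropyl member the lower at B3LYP/def2-SVP as at B3LYP-D3(BJ)/def2-SVP.

How often such an estimate holds was counted on some computed cases of the class; for further cases it may hold less often.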